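The difluoromethyl member: `FC(F)[C:3]#[N+:8][S-:9].FC(F)(F)Oc1ccc([C:2]#[N:1])cc1>>FC(F)[c:3]1[n:8][s:9][c:2](-c2ccc(OC(F)(F)F)cc2)[n:1]1`

The hydrogen member: `[CH:3]#[N+:8][S-:9].FC(F)(F)Oc1ccc([C:2]#[N:1])cc1>>FC(F)(F)Oc1ccc(-[c:2]2[s:9][n:8][cH:3][n:1]2)cc1`

One class holds both reactions shown: taken from left to right as drawn, either one is a 1,3-dipolar cycloaddition of a nitrile sulfide to a cyano group.

Same partner in both reactions: on the left-hand side stands an aryl nitrile, a benzene ring with a cyano group (C2, N1) and, para to it, a trifluoromethoxy group. Beside it on the left stands a nitrile sulfide, its chain running C3, N8, S9, with a formal plus on N8 and a formal minus on S9. The right-hand side is one molecule in each reaction: a five-membered thiadiazole ring running C3, N8, S9, C2, N1 and back to C3, with no formal charges and with the aryl ring on C2. Two bonds are new on the right: C3-N1 forms and S9-C2 forms, and these close the ring. No pair of atoms bonded on the left is parted on the right. What is gone is the triple bond in C3-N8 and the triple bond in N1-C2: each atom pair stays joined as a ring bond. The one group that changes is the substituent on C3. In the difluoromethyl member it is a difluoromethyl group, in the hydrogen member a hydrogen atom. On both sides of each reaction it sits directly on C3, an atom with a new bond, and on the right that places it on the ring carbon between N8 and N1.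

For both members the reaction energy is taken between the separate, relaxed molecules of the two sides, right-hand side less left-hand side; reaction energies are ranked with their signs, the more negative being the lower, and not ranked at 1.0 kcal/mol or less apart; only the level changes; the reaction energies stay electronic and in the gas phase; the four numbers rest on the structures optimised at B3LYP-D3(BJ)/def2-SVP.

At B3LYP-D3(BJ)/def2-SVP the reaction energy of the difluoromethyl member is -60.0 kcal/mol and that of the hydrogen member -56.9 kcal/mol; the two differ by 3.1 kcal/mol, with the difluoromethyl member the lower.

The reaction energies at ωB97M-V/def2-TZVP are -65.6 kcal/mol (the difluoromethyl member) and -60.6 kcal/mol (the hydrogen member), so that the difluoromethyl member lies 5.0 kcal/mol lower.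

The difference, the hydrogen member's reaction energy less the difluoromethyl member's, is itself a reaction energy: that of a formal exchange, the hydrogen member's reaction run forwards and the difluoromethyl member's run backwards.

From B3LYP-D3(BJ)/def2-SVP to ωB97M-V/def2-TZVP, -5.6 kcal/mol is the shift of the difluoromethyl member's reaction energy and -3.7 kcal/mol that of the hydrogen member's; the difference was +3.1 kcal/mol and becomes +5.0 kcal/mol: a change of 1.9 kcal/mol.

For this class the count runs over 40 pairs, which draw on 30 reactions: a reaction energy shifts by 4.3 kcal/mol in the median, a difference by 0.4 kcal/mol (sizes only); eight in ten differences change by 2.1 kcal/mol at most; for the 32 pairs that can be ranked at B3LYP-D3(BJ)/def2-SVP, the ranking at ωB97M-V/def2-TZVP is the same in 31, reversed in none and too close to call in 1; this pair is part of that count.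

If a further pair from the class is to be judged, the difference at B3LYP-D3(BJ)/def2-SVP serves as the estimate at ωB97M-V/def2-TZVP, to within 2.1 kcal/mol eight times out of ten; the lower member stays the lower in 31 of 32 pairs that can be ranked; single reaction energies are shifted at least twice as much, 4.3 kcal/mol against 0.4 kcal/mol in the median; whether either level is right in itself, these counts do not say.

The rule, applied to this pair, misses by 1.9 kcal/mol, within the 2.1 kcal/mol allowed; the ranking is the same both times: the difluoromethyl member lies lower at B3LYP-D3(BJ)/def2-SVP and at ωB97M-V/def2-TZVP.

How often such an estimate holds was counted on some computed cases of the class; for further cases it may hold less often.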